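Start with the groups on the reacting atoms, as drawn in `CC[C:8]#[N+:4][CH2-:1]` and `C[C:6]#[C:3]c1ccccc1Cl`. In the molecule with the formal charges, C1 is a methylene end with a formal negative charge, and N4 beside it has a formal positive charge. N4 is triple-bonded to C8, and C8 carries an ethyl group. In the alkyne, C3 and C6 are the two carbons of the triple bond. C3 bears a phenyl ring with a chlorine in the ortho position, and C6 bears a methyl group.

What can you make from these? C1 and C8 are the two ends of the chain around N4, and C3 and C6 are the two ends of the triple bond. Join end to end and a ring closes. Count the ring atoms in either product and you get five, one of them nitrogen.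

How many ways are there to join them? Two. Path 1 is `CC[C:8]#[N+:4][CH2-:1].C[C:6]#[C:3]c1ccccc1Cl>>CC[C:8]1=[N:4][CH2:1][C:3](c2ccccc2Cl)=[C:6]1C`, and its new bonds are C8-C6 and C1-C3. Path 2 is `CC[C:8]#[N+:4][CH2-:1].C[C:6]#[C:3]c1ccccc1Cl>>CC[C:8]1=[N:4][CH2:1][C:6](C)=[C:3]1c1ccccc1Cl`, and its new bonds are C8-C3 and C1-C6. On path 1 the chlorophenyl ring ends up on the carbon bonded to C1, and the methyl group on the carbon bonded to C8. On path 2 the two groups have traded places.

Which branch would you pick from the structures alone? The forecaster reasoned that C1 would be the nucleophilic end and that C8 would be the electrophilic one, but was probably mistaken, since the nucleophilic end of such a nitrile ylide is usually the nitrile carbon, C8. It reasoned that the aryl ring would stabilize negative charge on C3, and that C1 would therefore attack C6. The forecaster thought that this matching would favour path 2. The forecaster expected that the ortho-chlorinated ring would come alongside the ethyl group on C8 and would count against path 2. The forecaster judged that the electronic preference would outweigh this penalty. The forecaster expected that path 2 would have the lower barrier.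

Here the level is ωB97M-V/def2-TZVP//B3LYP-D3(BJ)/def2-SVP in the gas phase, energies are told in electronic energy and a barrier is measured from the separated molecules, save where something else is named. On the barriers of the two routes, the blind forecast that path 2 would have the lower barrier does not hold: the barrier in electronic energy above the separated molecules at ωB97M-V/def2-TZVP//B3LYP-D3(BJ)/def2-SVP in the gas phase on path 2, 7.1 kcal/mol, and that on path 1, 7.8 kcal/mol, are about the same.

Now walk up to each saddle point and look at the bonds that form. C8-C6 at the transition state of path 1, 2.33 Å, is shorter than C1-C3, 2.64 Å. The other route shows 2.49 Å for C8-C3 and 2.46 Å for C1-C6 at the transition state of path 2.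

How far apart do the two barriers lie? The barrier in electronic energy above the separated molecules at ωB97M-V/def2-TZVP//B3LYP-D3(BJ)/def2-SVP in the gas phase of path 1 and that of path 2 lie 0.7 kcal/mol apart, which counts as about the same. Path 2 and path 1 lie too close to name a winner.

How far have the forming bonds come at these saddle points? You need a measure for that: the bond orders are of Wiberg's kind, in the IAO basis, at B3LYP-D3(BJ)/def2-SVP. The transition state is early in both paths. The two paths are about the same in the mean share of their change in bond order that the two forming bonds have made and the synchronicity, all at the transition state.

Now look at the products, which differ only in where the methyl group and the chlorophenyl ring sit. The reaction energy in electronic energy between the separate, relaxed molecules of the two sides at ωB97M-V/def2-TZVP//B3LYP-D3(BJ)/def2-SVP in the gas phase on path 1, -94.8 kcal/mol, is higher than that on path 2, -95.9 kcal/mol.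

And the same two barriers with the method that gave the geometries? The barrier in electronic energy above the separated molecules at B3LYP-D3(BJ)/def2-SVP in the gas phase on path 2, 3.7 kcal/mol, and that on path 1, 4.1 kcal/mol, are about the same.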